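`Cl[c:7]1o[cH:5][cH:9][cH:3]1.C1CC1[CH:4]=[O:1]`

Take a pencil and trace the ring of six atoms in which the bonds change at the transition state: C5, C9, C3, C7, O1, C4, and back to C5. Where do these atoms come from? C5, C9, C3 and C7 belong to one reactant, and C4 and O1 are the carbonyl carbon and the carbonyl oxygen of the other, `O=CC1CC1`. Here is the whole step for one case, with its labels: `Cl[c:7]1o[cH:5][cH:9][cH:3]1.C1CC1[CH:4]=[O:1]>>Cl[C@:7]12O[C@H:5]([CH:9]=[CH:3]1)[C@@H:4](C1CC1)[O:1]2`.

Now count what changes. C5-C4 forms. C7-O1 forms. So two new bonds tie the two molecules to each other. C4-O1 drops to a single bond. C5-C9 drops to a single bond, and C3-C7 drops to a single bond. C9-C3 rises to a double bond. What happens to the oxygen of the five-membered ring? It stays bonded to C5 and to C7, and you find it as a bridge between them in the product. On the product side, C7 holds its group, the ring oxygen, O1 and C3 by four single bonds.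

What differs from member to member? Only the group on C7; the aldehyde is the same throughout. The chloro member starts from `Cl[c:7]1[cH:3][cH:9][cH:5]o1`, the methylthio member from `CS[c:7]1[cH:3][cH:9][cH:5]o1`, the methoxy member from `CO[c:7]1[cH:3][cH:9][cH:5]o1`, and the bromo member from `Br[c:7]1[cH:3][cH:9][cH:5]o1`. Where does this group sit? Directly on C7, one of the two carbons that receive a new bond, and right next to the ring oxygen. C5, the other such carbon, carries a hydrogen in every member. You can sort the four by the atom bonded to C7. In the chloro and bromo members that atom is a halogen, with nothing attached beyond it. In the methylthio and methoxy members it is sulfur or oxygen, and a methyl group sits on it.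

That leaves several questions open. How high is the barrier in each member? How far have the new bonds come at the transition state, and which of them has come further? And which quantity changes from member to member along with the barrier?

Keep one convention in mind for all that comes: energies are given in electronic energy at ωB97M-V/def2-TZVP//B3LYP-D3(BJ)/def2-SVP in the gas phase, unless something else is named, and a barrier is counted from the separated molecules. Start with the climb itself. The calculation places the four in rising order of the barrier in electronic energy above the separated molecules at ωB97M-V/def2-TZVP//B3LYP-D3(BJ)/def2-SVP in the gas phase: the methoxy member, 18.6 kcal/mol; the methylthio member, 24.3 kcal/mol; the chloro member, 27.0 kcal/mol, and the bromo member, 27.7 kcal/mol, about the same. Across the series it spans a range of 9.1 kcal/mol between the lowest and the highest value of the barrier in electronic energy above the separated molecules at ωB97M-V/def2-TZVP//B3LYP-D3(BJ)/def2-SVP in the gas phase in the series. Beside that stands a range of 10.0 kcal/mol between the lowest and the highest value of the barrier in electronic energy above the separated molecules at B3LYP-D3(BJ)/def2-SVP in the gas phase in the series.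

What about the energy of the whole step, product against reactants? The calculation reports a reaction energy of 1.6 kcal/mol in electronic energy between the separate, relaxed molecules of the two sides at ωB97M-V/def2-TZVP//B3LYP-D3(BJ)/def2-SVP in the gas phase for the chloro member. Beside it stands a reaction energy of 3.1 kcal/mol in electronic energy between the separate, relaxed molecules of the two sides at ωB97M-V/def2-TZVP//B3LYP-D3(BJ)/def2-SVP in the gas phase for the methylthio member. Then comes a reaction energy of -3.5 kcal/mol in electronic energy between the separate, relaxed molecules of the two sides at ωB97M-V/def2-TZVP//B3LYP-D3(BJ)/def2-SVP in the gas phase for the methoxy member. The fourth entry is a reaction energy of 2.2 kcal/mol in electronic energy between the separate, relaxed molecules of the two sides at ωB97M-V/def2-TZVP//B3LYP-D3(BJ)/def2-SVP in the gas phase for the bromo member.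

Now go to the saddle point. Where on the path does it sit? The transition state is central in all four members. To say how far a bond has come you need a measure, and here bond orders are Wiberg bond orders in the IAO basis, at B3LYP-D3(BJ)/def2-SVP. How far have the two new bonds come, then? The two forming bonds have made 51% of their change in bond order on average at the transition state of the chloro member, and the two forming bonds have made 53% of their change in bond order on average at the transition state of the methylthio member. For the other two, the two forming bonds have made 48% of their change in bond order on average at the transition state of the methoxy member, and the two forming bonds have made 51% of their change in bond order on average at the transition state of the bromo member.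

Which of the two has come further? C5-C4 is further along than C7-O1 at the transition state of the chloro member, and at the transition state of the methylthio member, C5-C4 is further along than C7-O1. Turn to the remaining pair: at the transition state of the methoxy member, C7-O1 is less advanced than C5-C4, and at the transition state of the bromo member, C5-C4 is further along than C7-O1. How evenly do the two bonds change? The four line up in rising order of the synchronicity at the transition state: the methoxy member, 0.63, and the methylthio member, 0.68, about the same; the chloro member, 0.75, and the bromo member, 0.76, about the same.

Now look at the distances, one bond at a time. Take the new carbon-carbon bond, C5-C4: in rising order of the length of C5-C4 at the transition state: the methylthio member, 1.78 Å; the methoxy member, 1.83 Å, and the bromo member, 1.86 Å, and the chloro member, 1.86 Å, about the same. Then take C7-O1, the bond that reaches the carbon carrying the group: in rising order of the length of C7-O1 at the transition state: the bromo member, 2.01 Å, and the chloro member, 2.01 Å, about the same; the methylthio member, 2.08 Å; the methoxy member, 2.12 Å. Does the C7-O1 distance at the transition state go along with the barrier here? Among the four members, in every pair that differs in both, the lower barrier in electronic energy above the separated molecules at ωB97M-V/def2-TZVP//B3LYP-D3(BJ)/def2-SVP in the gas phase goes with the longer C7-O1 distance at the transition state.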